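Which bonds must be made and broken at the labelled atoms in `C[C:3](=O)[O:2]/[C:1](C)=[N:5]/c1ccoc1>>C[C:3](=O)[N:5](c1ccoc1)[C:1](C)=[O:2]`, and how high is the barrier of this step?

As drawn, from left to right, this step is a Mumm rearrangement.

N5-C3 has to form and O2-C3 has to break, both at the carbon C3. The reacting part of the reactant is an open chain. C3 is the carbonyl carbon of an acetyl group: it bears a methyl group and a doubly bonded oxygen, and its remaining single bond runs to O2. O2 links C3 to C1. C1 bears a methyl group and is double-bonded to N5. Besides C1, N5 carries a furan ring, joined through a ring carbon that has no bond to the ring oxygen. O2 and N5 are both bound to C1, and the acetyl group passes from O2 to N5. C1-N5 drops to a single bond and C1-O2 rises to a double bond in the same step. The product is an imide: N5 now bears two acetyl groups, one through C3 and one through C1, along with the furan ring.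

Measured from the reactant at its lowest located minimum, the two barriers share one level, B3LYP-D3(BJ)/def2-SVP in the gas phase, which also gave geometries and harmonic frequencies; in this class one molecule passes through the saddle point. Vibrations keep half a quantum each even at absolute zero: the zero-point energy; its change on the way to the saddle point goes into the barrier. For this step the calculation gives 17.3 kcal/mol in electronic energy and 16.7 kcal/mol with zero-point energy: its correction is -0.6 kcal/mol. Counted over 155 of the class's steps, the correction has a median of -0.8 kcal/mol; the middle four fifths reach from -1.1 kcal/mol to -0.6 kcal/mol; the step told here lies at the upper end of that range. The class's lesson for a further step: electronic barrier less 0.8 kcal/mol for the barrier with zero-point energy; a margin of 0.3 kcal/mol covered at least four in five counted steps. Checked on this step itself: 16.5 kcal/mol from the rule, 16.7 kcal/mol from the calculation, a distance of 0.2 kcal/mol, inside the margin.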